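On seeing `CO[C@@H:6]1[C:7](=O)[CH:4]=[C:1]1C>>CO/[CH:6]=[C:1](\C)[CH:4]=[C:7]=O`, the forecaster thought of a four-membered ring swinging open. The step drawn here, read from left to right, is an electrocyclic ring opening of a cyclobutenone to a vinylketene. In the ring as drawn, C7 is the carbonyl carbon, C6 carries the methoxy group and a hydrogen, C1 carries the methyl group, and C4 carries a hydrogen. Reading across the arrow, C7-C6 breaks, C7-C4 rises to a double bond, C1-C6 rises to a double bond, and C4-C1 drops to a single bond.

The forecaster pictured the C6 end rotating as the ring opened, with the methoxy group moving outward. It judged that group to be the main player in the step. The oxygen lone pair was thought to push electron density into the new pi system as C7-C6 stretched. An outward-turning donor of this kind should ease the transition state, and that should bring the barrier down. The methyl group on C1 was thought to ease the opening as well, by a smaller amount. The forecaster concluded with one figure for the barrier and one figure for C7-C6 at the transition state. It judged the stretch already made and the stretch still to come to be about equal there, so the transition state should be central.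

Now to the computed path. The calculation locates a saddle point with a single imaginary frequency of 563i cm-1. The breaking bond comes first in the reading of the geometry. The ring enters the path with C7-C6 at 1.57 Å at the reactant end of the path, and the path then reaches C7-C6 at 2.10 Å at the transition state. The forecast of 2.10 Å for C7-C6 came out exactly right, which counts as a hit.

Next is the height of that saddle point. What follows is free energy (harmonic, 1 M) at ωB97M-V/def2-TZVP on geometries from B3LYP-D3(BJ)/def2-SVP in the gas phase wherever nothing else is named, with each barrier counted from the reactant at its lowest located minimum. For opening this ring the calculation arrives at a barrier in free energy (harmonic, 1 M) above the reactant at its lowest located minimum at ωB97M-V/def2-TZVP//B3LYP-D3(BJ)/def2-SVP in the gas phase that comes to 23.2 kcal/mol. The blind forecast of 25.0 kcal/mol for the barrier in free energy (harmonic, 1 M) above the reactant at its lowest located minimum at ωB97M-V/def2-TZVP//B3LYP-D3(BJ)/def2-SVP in the gas phase came out 1.8 kcal/mol too high, which counts as a hit. The whole step, from ring to open chain, carries a -2.3 kcal/mol reaction energy in free energy (harmonic, 1 M) between the separate, relaxed molecules of the two sides at ωB97M-V/def2-TZVP//B3LYP-D3(BJ)/def2-SVP in the gas phase.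

What remains is the look of the saddle point itself. Bond orders are Wiberg bond orders in the IAO basis and charges are IAO charges, at B3LYP-D3(BJ)/def2-SVP. Along the path the bonds change in one stage. The carbonyl carbon shows C7 with a charge of 0.35 e at the reactant end of the path and C7 with a charge of 0.35 e at the transition state. The carbon bearing the methoxy group shows C6 with a charge of 0.04 e at the reactant end of the path and C6 with a charge of -0.03 e at the transition state. Among the bonds of the ring, the saddle point has C7-C6 with a bond order of 0.41, next to C7-C4 with a bond order of 1.35. The remaining two bonds stand at C1-C6 with a bond order of 1.27 and C4-C1 with a bond order of 1.39. C7-C6 has made 56% of its change in bond order. As for the place of the saddle point on the path, the blind forecast that the transition state would be central holds: the saddle point is central.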